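`C/[N+:4]([CH2-:7])=[CH:9]/C#N.CS(=O)(=O)/[CH:2]=[CH:6]/C`

C9-C2 and C7-C6 are the bonds to look for in `C/[N+:4]([CH2-:7])=[CH:9]/C#N.CS(=O)(=O)/[CH:2]=[CH:6]/C>>CS(=O)(=O)[C@@H:2]1[C@@H:9](C#N)[N:4](C)[CH2:7][C@H:6]1C`. As drawn, from left to right, this step is a 1,3-dipolar cycloaddition of an azomethine ylide to an alkene. What are you looking at on the left? One molecule is the ylide: N4 carries a formal positive charge and a methyl group, and it is bonded to C7 and C9. C7 is a methylene end with the formal negative charge, while C9 carries one hydrogen and the cyano group and is joined to N4 by a double bond. The other molecule is the alkene, with a double bond between C2 and C6: C2 carries the methylsulfonyl group and one hydrogen, C6 the methyl group and one hydrogen. And on the right? You find one neutral molecule with a five-membered ring that contains one nitrogen. Which bonds are new? C9-C2 forms and C7-C6 forms. What is gone? C2-C6 drops to a single bond, and the carbon-nitrogen double bond of the ylide is a single bond on the product side. The formal charges are gone as well. Three ring carbons, C2, C6 and C9, are drawn with a defined configuration. The comparison is of electronic energies in the gas phase; both levels are run on one set of geometries, from B3LYP-D3(BJ)/def2-SVP; reaction energies are differences between the separate, relaxed molecules of the two sides. The reaction energy of this step is -49.2 kcal/mol at B3LYP/def2-SVP, -60.6 kcal/mol at B3LYP-D3(BJ)/def2-SVP; the shift is -11.4 kcal/mol. Among the 449 steps counted for this class, shifts run from -9.3 kcal/mol to -6.5 kcal/mol in eight cases of ten, with a median of -8.0 kcal/mol; this step, one of those counted, lies under that span. With a further step of this class in hand, the estimate of the reaction energy at B3LYP-D3(BJ)/def2-SVP is the value at B3LYP/def2-SVP less 8.0 kcal/mol; 1.5 kcal/mol is the margin, that span's farthest reach from its median; the margin tells how well the one level can stand in for the other in this class, not how accurate either is. Worked on this step, -49.2 kcal/mol less 8.0 kcal/mol makes -57.2 kcal/mol; at B3LYP-D3(BJ)/def2-SVP the calculation gives -60.6 kcal/mol, 3.4 kcal/mol away, outside the margin.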